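`CC(=O)[C:2]1=[CH:9][C@@H:10]2[C:5](Cl)=[CH:1][C@H:8]1[C:4](=O)[O:6]2`

The bonds to deal with here are C8-C4 and C10-O6: both have to break, and no bond forms between atoms that were apart, in `CC(=O)[C:2]1=[CH:9][C@@H:10]2[C:5](Cl)=[CH:1][C@H:8]1[C:4](=O)[O:6]2>>O=[C:4]=[O:6].CC(=O)[c:2]1[cH:8][cH:1][c:5](Cl)[cH:10][cH:9]1`. The step drawn here, read from left to right, is a retro-Diels-Alder loss of carbon dioxide from the bicyclic adduct of a 2-pyrone and an alkyne.

The left-hand structure has a ring of six carbons, C2, C9, C10, C5, C1 and C8, spanned by a two-atom bridge. That bridge is the lactone unit: C4 carries a carbonyl oxygen and is bonded to C8, and O6 is bonded to C4 and to C10. C8 and C10 are the two bridgeheads, each with one hydrogen. C2 carries the acetyl group, C5 carries the chlorine, and these two carbons stand opposite each other in the ring. The ring has two double bonds as drawn, C2-C9 and C1-C5. On the right-hand side the bridge has left as a separate molecule, in which O6-C4 rises to a double bond. The six carbons are now drawn as a benzene ring, with the acetyl group and the chlorine on the same carbons as in the left-hand structure. Each of the two breaking bonds sits at one end of the bridge, and those two ends are what I want to follow along the path.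

Some ground rules for the numbers: the level here is B3LYP-D3(BJ)/def2-SVP in the gas phase and the kind of energy electronic energy, save where another is named; a barrier is measured from the minimum at the reactant end of the path. For the bonds, the bond orders are of Wiberg's kind, in the IAO basis.

At C8 and C10, the two bridgeheads, 26% into the stretch of the path in which the bonds change, the electronic energy at B3LYP-D3(BJ)/def2-SVP in the gas phase stands at 13.6 kcal/mol above the minimum at the reactant end of the path; C8-C4 is 1.67 Å long (bond order 0.75), C10-O6 is 1.83 Å long (0.58).

Where does the transition state lie? 35% of the stretch of the path in which the bonds change lies before the transition state.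

How high is that transition state? The climb comes out as a barrier of 14.8 kcal/mol above the minimum at the reactant end of the path, in electronic energy at B3LYP-D3(BJ)/def2-SVP in the gas phase, next to a barrier of 19.7 kcal/mol above the minimum at the reactant end of the path, in electronic energy at ωB97M-V/def2-TZVP//B3LYP-D3(BJ)/def2-SVP in the gas phase.

How far have the two breaking bonds come at that point? Early or late is judged here by the bond orders: on average the two breaking bonds have come 38% of their way at the transition state (early under 40%, late over 60%), which makes it early; the place on the way, in per cent of the stretch, is a second measure.

Do C8-C4 and C10-O6 break together or one after the other? Along the path C8-C4 lags behind C10-O6. In numbers, C10-O6 has made half of its change by 35% of the stretch of the path in which the bonds change, and C8-C4 has made half of its change by 51% of that stretch. The path has a single stage.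

Turning to C8 and C10 once more, 77% into the stretch of the path in which the bonds change, the electronic energy at B3LYP-D3(BJ)/def2-SVP in the gas phase stands at 9.7 kcal/mol below the minimum at the reactant end of the path; C8-C4 is 2.14 Å long (bond order 0.18), C10-O6 is 2.23 Å long (0.06).

Even so, at 77% of that stretch the path is not yet at its end: the energy there lies 46.1 kcal/mol above the minimum at the product end of the path. The step as drawn has a reaction energy of -55.8 kcal/mol between the minima at the two ends of the path, in electronic energy at B3LYP-D3(BJ)/def2-SVP in the gas phase.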